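The forecaster thought at once of a cycloaddition between a five-membered ring and a carbonyl group. The drawn structures show what has to happen. Partner A is `[cH:3]1[cH:4][cH:9]o[cH:8]1`, which bears C3, C4, C8 and C9, and partner B is `C=C[CH:5]=[O:1]`, which bears O1 and C5. Two new bonds are needed: C9-C5 forms and C8-O1 forms. The result is the bicyclic product `C=C[C@H:5]1[O:1][C@@H:8]2[CH:3]=[CH:4][C@H:9]1O2`, in which the vinyl group still hangs on C5.

How would the two partners pair up? The forecaster reasoned that the ring would supply the electrons and that C5 would be the electrophilic end of the carbonyl group. It expected C9-C5 to be the shorter of the two contacts at the transition state. The forecaster argued that a forming bond to oxygen should sit at a shorter separation for the same progress, so that the difference between the two lengths should be small.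

Where on the path would the transition state lie? The forecaster judged that the reaction should cost energy or at best break even. It reasoned that the ring would give up its cyclic stabilisation, that a strong carbonyl double bond would be traded for a single bond, and that the conjugation of vinyl group and carbonyl group would be lost. The forecaster concluded that the transition state should be late, with both forming bonds short, and that the barrier should be high for a step of this kind.

What does the geometry look like? In the calculation the path runs in one stage, and the saddle point has a single imaginary frequency of 564i cm-1. It shows lengths of 1.91 Å for C9-C5 and 1.92 Å for C8-O1 at the transition state.

How far have the bonds changed there? A word on terms: by bond order is meant the Wiberg bond order in the IAO basis, by charge the IAO charge, at B3LYP-D3(BJ)/def2-SVP. The calculation finds that C9-C5 stands at 61% of its change in bond order at the transition state, while C8-O1 stands at 47% of its change in bond order. Over both, on average the two forming bonds stand at 54% of their change in bond order.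

Which way does charge move? The calculation gives a gap of 4.4 eV from the HOMO of partner A to the LUMO of partner B at B3LYP-D3(BJ)/def2-SVP and a gap of 7.4 eV from the HOMO of partner B to the LUMO of partner A at B3LYP-D3(BJ)/def2-SVP. At the saddle point partner A has given up 0.28 e of charge at the transition state.

How high is the climb? For the energies, the level is ωB97X-D/def2-SVP//B3LYP-D3(BJ)/def2-SVP in the gas phase and the energies are given in electronic energy, unless something else is named; a barrier is counted from the separated molecules. The calculation gives a 27.3 kcal/mol barrier in electronic energy above the separated molecules at ωB97X-D/def2-SVP//B3LYP-D3(BJ)/def2-SVP in the gas phase. For the whole step it gives a reaction energy of 5.6 kcal/mol in electronic energy between the separate, relaxed molecules of the two sides at ωB97X-D/def2-SVP//B3LYP-D3(BJ)/def2-SVP in the gas phase.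

What is the climb made of? The calculation finds that the 30.9 kcal/mol of electronic energy to distort partner A, the 19.6 kcal/mol of electronic energy to distort partner B and the electronic interaction energy of -24.0 kcal/mol between them add up to the barrier of 26.5 kcal/mol in electronic energy above the separated molecules at B3LYP-D3(BJ)/def2-SVP in the gas phase.

Now the guesses, one at a time. On the carbon-carbon contact, the blind forecast of 2.05 Å for C9-C5 at the transition state came out 0.14 Å too long, which counts as a hit. On the carbon-oxygen contact, the forecast of 2.12 Å for C8-O1 came out 0.20 Å too long. On the place of the saddle point along the path, the blind forecast that the transition state would be late does not hold: the transition state is central. On the height of the climb, the blind forecast of 32.0 kcal/mol for the barrier in electronic energy above the separated molecules at ωB97X-D/def2-SVP//B3LYP-D3(BJ)/def2-SVP in the gas phase came out 4.7 kcal/mol too high.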